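In `C[C@@]1([N+](=O)[O-])C[C@@H:7]2[CH:8]=[CH:1][C@H:9]1[N:2]=[N:4]2>>C[C@@]1([N+](=O)[O-])C[CH:7]=[CH:8][CH:1]=[CH:9]1.[N:4]#[N:2]` the bonds that have to go are C7-N4 and N2-C9, and no pair of atoms unbonded in the reactant has to be joined. The reactant contains a six-membered carbon ring made up of C7, C8, C1, C9, a quaternary carbon and a methylene carbon. C7 and C9 are linked a second way through nitrogen: N4 is bonded to C7, N2 is bonded to C9, and N2 and N4 share a double bond. The carbon ring's one double bond lies between C8 and C1. C7 and C9 each bear one hydrogen. The methylene carbon stands next to C7. The quaternary carbon stands next to C9 and bears a methyl group and a nitro group. In the reaction C7-N4 breaks and N2-C9 breaks, and N2 and N4 leave as dinitrogen, a separate molecule held by a triple bond. In the carbon ring C1-C8 drops to a single bond, while C7-C8 rises to a double bond and C9-C1 rises to a double bond. That ring is now a diene, and C7 and C9 bear no nitrogen. For this reaction's class there is a card (a summary in numbers, counted over reactions of one class), made from 37 reactions that we computed ourselves; as drawn, each is a retro-Diels-Alder loss of dinitrogen from the bridged adduct of an azine and an alkene or allene; without exception they start from the adduct of 3-methyl-1,2,4,5-tetrazine, pyridazine or a 1,2,4-triazine, and ethene, a monosubstituted alkene, an (E)-1,2-disubstituted alkene, a 1,1-disubstituted alkene or a cyclopropene; their size: 9 to 12 non-hydrogen atoms in all. The setting: electronic energy, ωB97M-V/def2-TZVP//B3LYP-D3(BJ)/def2-SVP, the gas phase; a barrier is measured from the minimum at the reactant end of the path. 10.0 kcal/mol is the card's median barrier, and 8.8 kcal/mol to 11.4 kcal/mol holds eight of ten of its barriers. For a member left out, the estimate by the others' median lies 0.8 kcal/mol from its calculated barrier on the mean; it comes within two kcal/mol for 92% of the members. The estimate for this reaction is 10.0 kcal/mol: the median of the members beside it. 10.1 kcal/mol is the barrier from this reaction's own calculation. Of the card's barriers eight in ten fill a range, and this one lies inside it. The estimate missed by 0.1 kcal/mol, too low; that is smaller than the card's mean error of 0.8 kcal/mol. The two breaking bonds go by length on the card: the shorter of each reaction with the shorter ones, the longer with the longer; at the saddle point, eight of ten of the card's reactions show the shorter breaking bond (C7-N4 here) at 1.79 Å to 1.82 Å; estimate 1.81 Å, calculation 1.80 Å; eight of ten of the card's reactions show the longer breaking bond (N2-C9 here) at 1.81 Å to 1.84 Å; estimate 1.83 Å, calculation 1.84 Å.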